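Take the two reactants as drawn: `[CH2:4]=[CH:8][C@@H:2](C(OC)OC)[N+:1](C)(C)[O-:9]` and `[CH2:4]=[CH:8][C@@H:2](C(=O)CC)[N+:1](C)(C)[O-:9]`. In both, N1 carries two methyl groups and the oxygen O9. C2 is bonded to N1 and to C8, and C8 is joined to the terminal carbon C4 by a double bond. What is the one change? It is the group on C2: a dimethoxymethyl group in one member, a propanoyl group in the other. Which bonds are involved? For the dimethoxymethyl member the step is `COC(OC)[C@H:2]([CH:8]=[CH2:4])[N+:1](C)(C)[O-:9]>>COC(OC)/[CH:2]=[CH:8]\[CH2:4][O:9][N:1](C)C`. In both members C4-O9 forms and C2-N1 breaks, C8-C2 rises to a double bond and C4-C8 drops to a single bond. Mark where the change sits: C2 loses a bond, and the varied group stands directly on that atom.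

What would you expect from the structures alone? The forecaster reasoned that the dimethoxymethyl group would have no pi system to share with the forming double bond. The forecaster expected the propanoyl carbonyl to delocalize the charge developing on C2 and to stabilize the transition state. It reasoned that the conjugation of the product would already be partly present there. Contact between O9 and the carbonyl carbon might stabilize the propanoyl reactant a little, but the forecaster judged that the conjugation should dominate. The forecaster concluded that the propanoyl member would have the lower barrier, and it guessed a figure for the gap.

Unless something else is named, an energy here is an electronic energy at ωB97M-V/def2-TZVP on geometries from B3LYP-D3(BJ)/def2-SVP in the gas phase and a barrier is counted from the reactant at its lowest located minimum. The blind forecast that the propanoyl member would have the lower barrier holds: the barrier in electronic energy above the reactant at its lowest located minimum at ωB97M-V/def2-TZVP//B3LYP-D3(BJ)/def2-SVP in the gas phase for the dimethoxymethyl member, 26.9 kcal/mol, is higher than that for the propanoyl member, 18.5 kcal/mol. On the size of the gap, the blind forecast of 3.0 kcal/mol for the gap by which the propanoyl member would lie below the other, both barriers taken in electronic energy above the reactant at its lowest located minimum at ωB97M-V/def2-TZVP//B3LYP-D3(BJ)/def2-SVP in the gas phase, came out 5.4 kcal/mol too small. With the propanoyl group in place of the dimethoxymethyl group, the barrier in electronic energy above the reactant at its lowest located minimum at ωB97M-V/def2-TZVP//B3LYP-D3(BJ)/def2-SVP in the gas phase of the propanoyl member lies 8.4 kcal/mol below that of the dimethoxymethyl member.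

Now look at each transition state. Which bond do you ask about? C2-N1 stands on the atom that carries the change, and then comes C4-O9. The charges are IAO charges and the bond orders are of Wiberg's kind, in the IAO basis, at B3LYP-D3(BJ)/def2-SVP. C2-N1 is further along than C4-O9 at the transition state of the dimethoxymethyl member, and at the transition state of the propanoyl member, C4-O9 is less advanced than C2-N1. How far have the two bonds come? The mean share of their change in bond order that the two forming and breaking bonds have made at the transition state of the dimethoxymethyl member, 44%, is larger than that at the transition state of the propanoyl member, 19%. How evenly do they change? The synchronicity at the transition state of the dimethoxymethyl member, 0.59, is larger than that at the transition state of the propanoyl member, 0.31. Where on the path does that leave each transition state? The transition state of the dimethoxymethyl member is central, and the transition state of the propanoyl member is early. And where does the step end? The reaction energy in electronic energy between the reactant and the product, each at its lowest located minimum at ωB97M-V/def2-TZVP//B3LYP-D3(BJ)/def2-SVP in the gas phase for the propanoyl member, -13.5 kcal/mol, is lower than that for the dimethoxymethyl member, -12.2 kcal/mol.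

Now the reacting atoms, beginning with the one that carries the group: the charge on C2 at the transition state of the dimethoxymethyl member, -0.14 e, and that at the transition state of the propanoyl member, -0.15 e, are about the same. At the two ends of the new bond, the charge on O9 at the transition state of the dimethoxymethyl member, -0.46 e, is more positive than that at the transition state of the propanoyl member, -0.52 e, and the charge on C4 at the transition state of the dimethoxymethyl member, -0.20 e, is more positive than that at the transition state of the propanoyl member, -0.23 e. That leaves the nitrogen: the charge on N1 at the transition state of the dimethoxymethyl member, 0.17 e, is more negative than that at the transition state of the propanoyl member, 0.26 e. Does the barrier go along with the charge on N1?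

In this pair the lower barrier in electronic energy above the reactant at its lowest located minimum at ωB97M-V/def2-TZVP//B3LYP-D3(BJ)/def2-SVP in the gas phase goes with the more positive charge on N1 at the transition state.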